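`O=[C:2]1[CH:1]=[C:5](F)[C@@H:9]1F`

Look at the groups around the reacting atoms. You have one fluorine on C5 and one on C9, and a hydrogen on each of C1 and C9, while C2 carries the carbonyl oxygen and bears no hydrogen. Here is the reaction as drawn, with those atoms labelled: `O=[C:2]1[CH:1]=[C:5](F)[C@@H:9]1F>>O=[C:2]=[CH:1]/[C:5](F)=[CH:9]\F`.

As drawn, from left to right, this step is an electrocyclic ring opening of a cyclobutenone to a vinylketene.

Which atoms make up the ring on the left? Four carbons: C2, C1, C5 and C9, joined in that order, with C9 closing the ring onto C2. The carbonyl carbon C2 therefore has two ring neighbours, C1 and C9. What stands at the ends of the bond that breaks? C2-C9 links the carbonyl carbon to the carbon that bears a hydrogen and a fluorine. C9 is the one saturated ring atom, and it is drawn with a defined configuration. C1 and C5 are the two ends of the ring's double bond: C1 bears a hydrogen, and C5 bears a fluorine. So the two fluorines sit on neighbouring ring atoms, C5 and C9.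

And what do you find on the right? The ring is gone, and an open chain stands in its place. Read along it and you meet the oxygen, then C2, C1, C5 and C9.

Which bonds change on the way there? C2-C9 breaks, and it is the one bond that breaks. No new bond forms between atoms that were apart. The other three changes are changes of order. C2-C1 rises to a double bond, so C2 ends up with two double bonds, one to the oxygen and one to C1. C5-C9 rises to a double bond. C1-C5 drops to a single bond.

What happens to the groups? They stay where they are. The fluorine remains on C5, the fluorine and the hydrogen remain on C9, and the hydrogen remains on C1. The new double bond between C5 and C9 therefore carries a fluorine at each end. One molecule goes in and one molecule comes out.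

Energies are electronic, at B3LYP-D3(BJ)/def2-SVP in the gas phase, counted from the minimum at the reactant end of the path; how far a bond has come means the share made of its change in Wiberg bond order between the path's two ends. The step has a barrier of 29.6 kcal/mol and a reaction energy of -3.8 kcal/mol. The saddle point has C2-C9 at 2.12 Å (bond order 0.39). 59%: so far the breaking bond has come at the saddle point; over 632 steps of the class, computed alike, the median is 59%, and the middle eight tenths run from 56% to 63%: this step lies inside that span. Cut in two at their median reaction energy, -1.5 kcal/mol, these steps part so: the half with the lower reaction energies has its saddle points at a median of 58%, the other half at 60%: in this class the bonds have come less far at the saddle points of the steps with the lower reaction energies; this step is of the half with the lower reaction energies. Taken class by class, 87 classes computed alike: the classes' saddle points lie at a median of 27% in the third with the most downhill median reaction energies (-107.9 kcal/mol to -31.5 kcal/mol), 39% in the middle third, 51% in the third at the uphill end (-9.5 kcal/mol to +39.7 kcal/mol); this step's class, at -1.5 kcal/mol, belongs to the last third; for related steps textbooks know this direction, the more downhill the earlier the saddle point, as the Hammond postulate. On a next step of this step's class allow for 4 points to either side of the class's median: eight of ten or more of its steps lie within that; less far the lower that next step's reaction energy.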